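What happens to the bonds in the step `C[C@:8]1(F)[CH:9]=[CH:2][C:6]1=O>>C/[C:8](F)=[CH:9]\[CH:2]=[C:6]=O`, and how high is its barrier?

C8 carries a methyl group and a fluorine atom, and it is bonded to C6, the carbonyl carbon. C2 and C9 are joined by the drawn ring double bond, and each carries one hydrogen. C2 sits next to C6, and C9 sits next to C8. The drawn ring has four atoms. The step drawn here, read from left to right, is an electrocyclic ring opening of a cyclobutenone to a vinylketene.

One bond breaks: C6-C8. In the drawing, C2-C9 drops to a single bond, while C9-C8 and C6-C2 each rise to a double bond. In the product, C6 stands between C2 and the oxygen, with a double bond to each, and C8 keeps its methyl group and its fluorine atom. How far has C6-C8 stretched at the transition state, and how far have its neighbours in the ring moved? Does charge pass between the two ends of the breaking bond?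

Bond orders are Wiberg bond orders in the IAO basis and charges are IAO charges, at B3LYP-D3(BJ)/def2-SVP. For the breaking bond, the optimised structures have a C6-C8 distance of 1.58 Å at the reactant end of the path and a C6-C8 distance of 2.10 Å at the transition state. At the saddle point the calculation finds a bond order of 0.39 for C6-C8, and C6-C8 stands at 59% of its change in bond order. The neighbouring ring bonds carry a bond order of 1.34 for C6-C2, a bond order of 1.31 for C9-C8 and a bond order of 1.43 for C2-C9.

Now the charges at the two ends of the breaking bond. The carbonyl end appears as C6 with a charge of 0.35 e at the reactant end of the path and C6 with a charge of 0.37 e at the transition state. The other end appears as C8 with a charge of 0.27 e at the reactant end of the path and C8 with a charge of 0.22 e at the transition state.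

Where between reactant and product does the saddle point lie, and do the bonds move in one sweep? The transition state is central, and along the path the bonds change in one stage.

That leaves the energy. The setting, unless another is named: electronic energy, ωB97M-V/def2-TZVP//B3LYP-D3(BJ)/def2-SVP, the gas phase, with a barrier measured from the reactant at its lowest located minimum. The step has a 28.6 kcal/mol barrier in electronic energy above the reactant at its lowest located minimum at ωB97M-V/def2-TZVP//B3LYP-D3(BJ)/def2-SVP in the gas phase. Where does it end? The calculation closes the step with a reaction energy of -3.3 kcal/mol in electronic energy between the reactant and the product, each at its lowest located minimum at ωB97M-V/def2-TZVP//B3LYP-D3(BJ)/def2-SVP in the gas phase.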